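Let us start where the forecaster started, with nothing but the two drawings on the board. The forecaster pictured a diene adding across an activated double bond, and it expected the two new bonds to form in one event that closes a ring. Before we go on, we fix the names: partner A is `[CH2:1]=[CH:5][C:4](=[CH2:3])C`, which bears C1, C3, C4 and C5, and partner B is `[CH2:7]=[CH:6]C(=O)OCC#N`, which bears C6 and C7. Here is the whole change, written with its labels: `C[C:4]([CH:5]=[CH2:1])=[CH2:3].N#CCOC(=O)[CH:6]=[CH2:7]>>C[C:4]1=[CH:5][CH2:1][CH2:7][C@@H:6](C(=O)OCC#N)[CH2:3]1`. From the drawing alone we read that C1-C7 forms and C3-C6 forms, and that a six-membered ring results. C5-C4 rises to a double bond. C1-C5 drops to a single bond, C4-C3 drops to a single bond, and C7-C6 drops to a single bond. The methyl group stands on C4 and the ester group on C6, while C7 is an unsubstituted methylene end.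

Now the reasoning. The forecaster argued that the methyl group would push electron density into the diene. The forecaster thought that the ester would pull density out of the double bond of the other molecule, and it reasoned that C7 would be left as the poorer end. With a double bond polarised in this way, the forecaster expected the two new bonds to be unequal at the saddle point. The bond to the unsubstituted carbon should be the more advanced of the two. The bond to the ester-bearing carbon should trail, since the forecaster reasoned that the negative charge developing next to the ester would be best accommodated while that bond is still long. The forecaster judged that both distances would stand well away from their final single-bond values, and it expected the diene to be only partly pyramidalised. It also expected a strongly exothermic ring formation, so the saddle point should come early on the way. For the height of the climb, the forecaster reasoned that a methyl-bearing diene meeting an acrylate would face a moderate barrier, which it expected the methyl donation to trim slightly.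

That is the whole of the argument, and we now turn to the optimised saddle point itself. We begin with its geometry, at the methylene end of partner B, where the structure has a C1-C7 distance of 2.06 Å at the transition state. On that length, the forecast of 2.08 Å for C1-C7 came out 0.02 Å too long, which counts as a hit. At the ester-bearing carbon the same structure shows a C3-C6 distance of 2.49 Å. The forecast of 2.52 Å for C3-C6 came out 0.03 Å too long, which counts as a hit. For reference, the ring at the far side of the path has a C1-C7 distance of 1.55 Å at the product end of the path and a C3-C6 distance of 1.56 Å.

How far have the bonds come by then? A word on the yardstick as we ask it: the charges are IAO charges and the bond orders are of Wiberg's kind, in the IAO basis, at B3LYP-D3(BJ)/def2-SVP. By that yardstick, C1-C7 stands at 46% of its change in bond order at the transition state, and C3-C6 stands at 24% of its change in bond order. We also note that on average the two forming bonds stand at 35% of their change in bond order. Where this puts the saddle point along the way is our next question, and here the blind forecast that the transition state would be early holds: this is an early transition state.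

What remains is the height. We write the convention in the corner of the board: barriers are counted from the separated molecules; unless something else is named they are given in electronic energy, in the gas phase, at ωB97M-V/def2-TZVP//B3LYP-D3(BJ)/def2-SVP. The ring formation comes with a reaction energy in electronic energy between the separate, relaxed molecules of the two sides at ωB97M-V/def2-TZVP//B3LYP-D3(BJ)/def2-SVP in the gas phase that comes to -47.7 kcal/mol. The climb to the saddle point comes out of the calculation as a 14.6 kcal/mol barrier in electronic energy above the separated molecules at ωB97M-V/def2-TZVP//B3LYP-D3(BJ)/def2-SVP in the gas phase. As for that height, the blind forecast of 15.5 kcal/mol for the barrier in electronic energy above the separated molecules at ωB97M-V/def2-TZVP//B3LYP-D3(BJ)/def2-SVP in the gas phase came out 0.9 kcal/mol too high, which counts as a hit.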